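`COC[C@@H:1]1[CH2:3][C:5](c2ccccc2)=[N:8]1`

Bonds to track: C3-C1, C3-C5, N8-C1 and C5-N8, in `COC[C@@H:1]1[CH2:3][C:5](c2ccccc2)=[N:8]1>>COC/[CH:1]=[N:8]/[C:5](c1ccccc1)=[CH2:3]`. Reading across the arrow, C3-C1 breaks, C3-C5 rises to a double bond, N8-C1 rises to a double bond and C5-N8 drops to a single bond. Note for later: every pair of atoms in that list except C3 and C1 stays bonded on the right-hand side, so the only connection lost is C3-C1. The left side is a four-membered ring with one nitrogen in it, and the right side is an open chain. The step drawn here, read from left to right, is a four-electron ring opening of a 1-azetine.

Now the groups on the reacting atoms. The phenyl ring stands on C5 on both sides of the arrow. C1 carries a methoxymethyl group and one hydrogen on both sides, and it is drawn as a stereocentre only in the reactant. C3 is a ring methylene on the left and a methylene end on the right.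

Open questions, in the order I want them. How long is the breaking bond at the saddle point? How far has it travelled, and where do the three bonds that change order stand at that point? Does charge pile up at either end of the breaking bond? Where does the transition state lie between the two ends of the path? How high is it, and where does the step finish?

Begin with the stretch. The optimised structures have C3-C1 at 1.56 Å at the reactant end of the path and C3-C1 at 2.10 Å at the transition state.

The bond orders are of Wiberg's kind, in the IAO basis and the charges are IAO charges, at B3LYP-D3(BJ)/def2-SVP. The breaking bond shows a C3-C1 bond order of 0.58 at the transition state, and C3-C1 has covered 43% of the way to its product bond order. The remaining three bonds stand at a C3-C5 bond order of 1.30, an N8-C1 bond order of 1.32 and a C5-N8 bond order of 1.50.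

Next, the two ends of the breaking bond. The methylene end has a charge of -0.30 e on C3 at the reactant end of the path and a charge of -0.35 e on C3 at the transition state. The other end has a charge of 0.00 e on C1 at the reactant end of the path and a charge of 0.04 e on C1 at the transition state.

So where on the path are we? This is a central transition state, and the path has a single stage.

Now for the height of the step. The level is ωB97M-V/def2-TZVP//B3LYP-D3(BJ)/def2-SVP in the gas phase and the energies are given in free energy (harmonic, 1 atm), unless something else is named; a barrier is counted from the reactant at its lowest located minimum. For this ring opening the calculation has a barrier in free energy (harmonic, 1 atm) above the reactant at its lowest located minimum at ωB97M-V/def2-TZVP//B3LYP-D3(BJ)/def2-SVP in the gas phase that comes to 33.0 kcal/mol.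

And where does the open chain end up? The step finishes with a reaction energy in free energy (harmonic, 1 atm) between the separate, relaxed molecules of the two sides at ωB97M-V/def2-TZVP//B3LYP-D3(BJ)/def2-SVP in the gas phase that comes to -1.6 kcal/mol.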